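The bonds to be made and broken stand in the drawing, `COC[C:4]([CH-:10][N+:7](C)=[CH2:1])=[C:3](C)[CH3:5]>>COC/[C:4](=[CH:10]/[N:7](C)[CH3:1])[C:3](C)=[CH2:5]`: H5-C5 breaks and H5-C1 forms. The hydrogen therefore passes from the methyl carbon C5 on C3 to the methylene carbon C1 on N7. The drawn skeleton has to answer for that: C3-C4 drops to a single bond, C5-C3 rises to a double bond, C4-C10 rises to a double bond and N7-C1 drops to a single bond. The formal charges on N7 and C10 are gone in the product.

As drawn, from left to right, this step is a [1,6] shift of hydrogen from a methyl group, cis to the dipole on the far carbon of the vinyl group, to the methylene end of a vinyl azomethine ylide, giving an N-methyl-1-aminodiene.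

A sceptic asks two things of any barrier for this hydrogen. At which level was the structure found, and what number does each other level give for that same saddle point? The saddle point and the minima on both sides were optimised at B3LYP-D3(BJ)/def2-SVP, and every other level named below is a single point on those structures. Here the level is B3LYP-D3(BJ)/def2-SVP in the gas phase, energies are told in electronic energy and a barrier is measured from the reactant at its lowest located minimum, save where something else is named.

How high is the saddle point, then? The calculation finds a barrier of 3.5 kcal/mol in electronic energy above the reactant at its lowest located minimum at B3LYP-D3(BJ)/def2-SVP in the gas phase. What does the same functional give with another basis set? One single point yields a barrier of 3.6 kcal/mol in electronic energy above the reactant at its lowest located minimum at B3LYP-D3(BJ)/6-31G(d)//B3LYP-D3(BJ)/def2-SVP in the gas phase. A second yields a barrier of 5.7 kcal/mol in electronic energy above the reactant at its lowest located minimum at B3LYP-D3(BJ)/def2-TZVP//B3LYP-D3(BJ)/def2-SVP in the gas phase. And with a change of functional as well? Here the first single point has a barrier of 4.1 kcal/mol in electronic energy above the reactant at its lowest located minimum at PBE0-D3(BJ)/def2-TZVP//B3LYP-D3(BJ)/def2-SVP in the gas phase. The next has a barrier of 6.3 kcal/mol in electronic energy above the reactant at its lowest located minimum at ωB97X-D/def2-TZVP//B3LYP-D3(BJ)/def2-SVP in the gas phase. The remaining one has a barrier of 6.8 kcal/mol in electronic energy above the reactant at its lowest located minimum at M06-2X/6-311+G(d,p)//B3LYP-D3(BJ)/def2-SVP in the gas phase.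

Where does the product lie against the reactant? The optimised structures themselves have a -24.1 kcal/mol reaction energy in electronic energy between the reactant and the product, each at its lowest located minimum at B3LYP-D3(BJ)/def2-SVP in the gas phase. The single points, in the same sequence, begin with a -25.3 kcal/mol reaction energy in electronic energy between the reactant and the product, each at its lowest located minimum at B3LYP-D3(BJ)/6-31G(d)//B3LYP-D3(BJ)/def2-SVP in the gas phase. Then comes a -23.3 kcal/mol reaction energy in electronic energy between the reactant and the product, each at its lowest located minimum at B3LYP-D3(BJ)/def2-TZVP//B3LYP-D3(BJ)/def2-SVP in the gas phase. The next entry is a -23.3 kcal/mol reaction energy in electronic energy between the reactant and the product, each at its lowest located minimum at PBE0-D3(BJ)/def2-TZVP//B3LYP-D3(BJ)/def2-SVP in the gas phase. It is succeeded by a -26.2 kcal/mol reaction energy in electronic energy between the reactant and the product, each at its lowest located minimum at ωB97X-D/def2-TZVP//B3LYP-D3(BJ)/def2-SVP in the gas phase. The series closes with a -26.2 kcal/mol reaction energy in electronic energy between the reactant and the product, each at its lowest located minimum at M06-2X/6-311+G(d,p)//B3LYP-D3(BJ)/def2-SVP in the gas phase.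

One question remains open: how far does each barrier stand from the value at the geometry's own level? For the first basis set, going from B3LYP-D3(BJ)/def2-SVP to B3LYP-D3(BJ)/6-31G(d)//B3LYP-D3(BJ)/def2-SVP, in electronic energy in the gas phase, moves the barrier, counted from the reactant at its lowest located minimum, by 0.1 kcal/mol: the two values count as about the same. For the second, going from B3LYP-D3(BJ)/def2-SVP to B3LYP-D3(BJ)/def2-TZVP//B3LYP-D3(BJ)/def2-SVP, in electronic energy in the gas phase, raises the barrier, counted from the reactant at its lowest located minimum, by 2.2 kcal/mol. With the functional changed as well, going from B3LYP-D3(BJ)/def2-SVP to PBE0-D3(BJ)/def2-TZVP//B3LYP-D3(BJ)/def2-SVP, in electronic energy in the gas phase, moves the barrier, counted from the reactant at its lowest located minimum, by 0.6 kcal/mol: the two values count as about the same. Next, going from B3LYP-D3(BJ)/def2-SVP to ωB97X-D/def2-TZVP//B3LYP-D3(BJ)/def2-SVP, in electronic energy in the gas phase, raises the barrier, counted from the reactant at its lowest located minimum, by 2.8 kcal/mol. And to close the series, going from B3LYP-D3(BJ)/def2-SVP to M06-2X/6-311+G(d,p)//B3LYP-D3(BJ)/def2-SVP, in electronic energy in the gas phase, raises the barrier, counted from the reactant at its lowest located minimum, by 3.3 kcal/mol.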